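The forecaster could see the drawn structures, the list of bonds that change, and the method to be used. It could see no energy and no geometry of the saddle point. The step is `O=C[CH:9]=[CH2:2].C=[CH:8][CH3:5]>>C=[C:8]=[CH2:5].O=C[CH2:9][CH3:2]`. The reactants are `[CH2:2]=[CH:9]C=O` and `C=[CH:8][CH3:5]`, and the products are `C=[C:8]=[CH2:5]` and `[CH3:2][CH2:9]C=O`. Two hydrogen atoms change hands. C5-H5 breaks and H5-C2 forms. C8-H8 breaks and H8-C9 forms. Between the drawn structures C5-C8 rises to a double bond and C9-C2 drops to a single bond. The six reacting atoms, C5, H5, C2, C9, H8 and C8, make up a ring at the transition state.

The forecaster reasoned that the whole cost should lie in giving up two carbon-hydrogen bonds while two others are made. It thought that H5 on the methyl carbon should be comparatively easy to move, while H8 on the vinylic carbon was expected to be strongly held. The forecaster judged that a product with cumulated double bonds would be costly to make. It reasoned that the carbonyl group next to the accepting double bond should ease the uptake of hydrogen there. The forecaster concluded that the barrier should stand above that of ordinary ring-shaped reactions. It assumed that the two transfers would be coupled and roughly even, so that the transition state was expected to be central. The forecaster thought that H5 was the more mobile hydrogen, so the new bond from H5 to C2 should be a little shorter than the one from H8 to C9.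

Now the geometry of the saddle point. On the side of the methyl hydrogen the calculation gives a C5-H5 distance of 1.58 Å at the transition state and an H5-C2 distance of 1.23 Å. On the side of the vinylic hydrogen it gives a C8-H8 distance of 1.27 Å and an H8-C9 distance of 1.47 Å. For the two new bonds set side by side, the calculation finds that H8-C9 at the transition state, 1.47 Å, is longer than H5-C2, 1.23 Å.

Lengths are one measure, and the share of bonding is another. A word on terms: by bond order is meant the Wiberg bond order in the IAO basis, by charge the IAO charge, at B3LYP-D3(BJ)/def2-SVP on the data set's geometries. For the hydrogen H5 the calculation gives C5-H5 with a bond order of 0.31 at the transition state and H5-C2 with a bond order of 0.65. For H8 it gives C8-H8 with a bond order of 0.54 and H8-C9 with a bond order of 0.37. The two carbon-carbon bonds of the ring appear as C5-C8 with a bond order of 1.37 and C9-C2 with a bond order of 1.24. On how far each new bond has come, the calculation finds that H5-C2 stands at 67% of its change in bond order, and H8-C9 stands at 40% of its change in bond order. For the two bonds that break, C5-H5 stands at 68% of its change in bond order, and C8-H8 stands at 42% of its change in bond order. The two transfers are thus less even than the forecaster assumed, with H5 further along than H8. Over the whole ring, on average the four forming and breaking bonds stand at 54% of their change in bond order.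

What does this cost? On the convention for the energies: barriers are counted from the separate reactants, each as the data set optimised it on its own; unless something else is named they are given in electronic energy, in the gas phase, at B3LYP-D3/TZVP. The energies are the RGD1 data set's own, at B3LYP-D3/TZVP; the set assigned the saddle point to this reaction with a trained classifier and reports no path followed from it at a DFT level; bond orders and charges are ours, at B3LYP-D3(BJ)/def2-SVP on the data set's geometries. For the forward direction the calculation gives a barrier of 53.1 kcal/mol in electronic energy at B3LYP-D3/TZVP in the gas phase (above the separate reactants, each as the data set optimised it on its own). Between the two sides it gives a reaction energy of 10.6 kcal/mol in electronic energy at B3LYP-D3/TZVP in the gas phase (between the molecules of the two sides, each as the data set optimised it on its own). For the way back it gives a 42.5 kcal/mol reverse barrier in electronic energy at B3LYP-D3/TZVP in the gas phase (above the separate products, each as the data set optimised it on its own).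

That leaves the four guesses, taken one at a time. On the height of the barrier: the blind forecast of 48.0 kcal/mol for the barrier in electronic energy at B3LYP-D3/TZVP in the gas phase (above the separate reactants, each as the data set optimised it on its own) came out 5.1 kcal/mol too low. On the look of the saddle point: the blind forecast that the transition state would be central holds: the transition state is central. On the new bond to the carbon next to the carbonyl group: the blind forecast of 1.44 Å for H8-C9 at the transition state came out 0.03 Å too short, which counts as a hit. On the new bond to the terminal carbon: the forecast of 1.40 Å for H5-C2 came out 0.17 Å too long.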